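`O=[c:2]1[o:7][n:3][c:9]([CH2:5]CC(F)(F)F)[o:1]1>>O=[C:2]=[O:7].FC(F)(F)C[CH2:5][N:3]=[C:9]=[O:1]`

`O=[c:2]1[o:7][n:3][c:9]([CH2:5]CC2CCC2)[o:1]1>>O=[C:2]=[O:7].C1CC(C[CH2:5][N:3]=[C:9]=[O:1])C1`

As drawn, from left to right, either reaction is a loss of carbon dioxide from a dioxazolone to an isocyanate (the Lossen type).

What stays the same in the trifluoromethyl member and the cyclobutyl member is the core that reacts. Each reactant is a five-membered dioxazolone ring with a two-carbon chain that ends in the varied group. The ring runs C2, O7, N3, C9, O1 and back to C2; C2 also carries a carbonyl oxygen outside the ring, and C9 carries the chain through its methylene carbon C5. In both reactions C5-N3 forms, while C5-C9, N3-O7 and C2-O1 break: C5 passes from C9 to N3, and the ring opens into two molecules. C9-O1 rises to a double bond, and O7-C2 rises to a double bond. One group differs. From C5 the chain continues to one unlabelled methylene carbon, which bears the trifluoromethyl group in the trifluoromethyl member and the cyclobutyl group in the cyclobutyl member. The group therefore stands on no atom that gains or loses a bond, but on an atom next to one, with that methylene between it and C5. The products are carbon dioxide, built from C2, O7 and the carbonyl oxygen, and an isocyanate in which N3 is bonded to C5 and C9, and C9 to O1.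

At 1.0 kcal/mol or less a gap counts as too close to call; the numbers compared are electronic energies in the gas phase; each structure is the one optimised at B3LYP-D3(BJ)/def2-SVP, whatever the level of its energy; either member's barrier starts from the reactant at its lowest located minimum.

At M06-2X/def2-TZVP the calculation gives 45.2 kcal/mol for the trifluoromethyl member and 46.8 kcal/mol for the cyclobutyl member; between the two lies a gap of 1.6 kcal/mol, the trifluoromethyl member being the lower.

The trifluoromethyl member comes to a barrier of 41.5 kcal/mol at ωB97M-V/def2-TZVP, the cyclobutyl member to one of 42.9 kcal/mol; the trifluoromethyl member's is the lower by 1.4 kcal/mol.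

The change from M06-2X/def2-TZVP to ωB97M-V/def2-TZVP moves the trifluoromethyl member's barrier by -3.7 kcal/mol and the cyclobutyl member's by -3.9 kcal/mol; the gap, the cyclobutyl member's barrier less the trifluoromethyl member's, goes from +1.6 kcal/mol to +1.4 kcal/mol: a move of 0.2 kcal/mol.

With 269 pairs of 190 reactions of this class counted, 4.6 kcal/mol is the median size of a barrier's move and 0.1 kcal/mol that of a gap's; eight of ten gaps move by 0.2 kcal/mol or less; counted over the 44 pairs whose gap is called at M06-2X/def2-TZVP: the same order at ωB97M-V/def2-TZVP in 42, the other order in none, too close to call in 2; the count holds this pair too.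

Turning to a further pair of the class, take the gap at M06-2X/def2-TZVP as the estimate of the gap at ωB97M-V/def2-TZVP, usually to within 0.2 kcal/mol; a single barrier is another matter: its median move, 4.6 kcal/mol, is at least twice the gap's, 0.1 kcal/mol; none of these numbers says how accurate either level is.

Worked on this pair: a move of 0.2 kcal/mol, within the 0.2 kcal/mol that eight of ten keep; the trifluoromethyl member has the lower barrier at M06-2X/def2-TZVP and at ωB97M-V/def2-TZVP alike: the order holds.

How often such an estimate holds was counted on some computed cases of the class; for further cases it may hold less often.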